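Looking at `C[CH:3](C)[CH2:2][C@@H:9](C)[O:5]O>>C[CH:9]=[CH2:2].C[CH:3](C)[O:5]O`, with C3-O5 to be made and C3-C2 and C9-O5 to be broken, what does this step do to the molecule, and what barrier does it have?

A class here gathers steps in which the same bonds change; in this step a carbon-oxygen bond forms, a carbon-carbon bond breaks, a carbon-oxygen bond breaks and a carbon-carbon single bond becomes a double bond; its fellow members are steps that start from one molecule, from two public data sets, recomputed here. For the class it counts which bonds change and which of them share an atom, nothing else in the molecule; no member has more than 10 non-hydrogen atoms.

Take the one reactant first, `C[CH:3](C)[CH2:2][C@@H:9](C)[O:5]O`, a hydroperoxide. C9 is its stereocentre: it bears a methyl group, a hydrogen, the methylene carbon C2 and O5, and O5 carries the second oxygen with that oxygen's hydrogen. C2 links C9 to C3, a carbon with two methyl groups and a hydrogen. In the reactant, O5 and C3 are joined only through C9 and C2. C3-O5 forms. C3-C2 breaks, and C9-O5 breaks in the same step. C9-C2 rises to a double bond. At the saddle point, C3, C2, C9 and O5 form a ring of four atoms. Two molecules leave the step. One is propene, `[CH2:2]=[CH:9]C`, new in its double bond between C9 and C2. The other is isopropyl hydroperoxide, `C[CH:3](C)[O:5]O`, new in its bond from C3 to O5, and C3 now bears the hydroperoxy group beside its two methyl groups and its hydrogen.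

Measured from the minimum at the reactant end of the path, the two barriers share one level, B3LYP-D3(BJ)/def2-SVP in the gas phase, which also gave geometries and harmonic frequencies; in this class one molecule passes through the saddle point. No vibration is ever at rest; what all of them keep at absolute zero is the zero-point energy, and its change enters the barrier. -4.3 kcal/mol: that is the correction of this step, whose barrier is 89.7 kcal/mol in electronic energy and 85.4 kcal/mol with zero-point energy. Among 325 steps of this class the correction runs from -4.3 kcal/mol to -2.0 kcal/mol in four cases of five, with -3.1 kcal/mol as its median; the step told here lies at the lower end of that range. For a further step of the class: its electronic barrier less 3.1 kcal/mol, margin 1.2 kcal/mol: enough in at least four of five counted steps. Here: 86.6 kcal/mol with the median correction, 85.4 kcal/mol by the calculation: 1.2 kcal/mol apart, inside the margin. With the geometries unchanged, a better level, ωB97M-V/def2-TZVP, gives this step an electronic barrier of 98.0 kcal/mol.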